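What sits at the reacting atoms as drawn? The reaction reads `[BH3-:5][NH3+:9].Fc1c(F)c(F)c([C:1](C(F)(F)F)=[O:2])c(F)c1F>>[BH2:5][NH2:9].Fc1c(F)c(F)c([C@H:1](C(F)(F)F)[OH:2])c(F)c1F`.

On the left stands ammonia borane, `[BH3-:5][NH3+:9]`. Boron B5 bears a formal negative charge and nitrogen N9 a formal positive one. H5 is one of the three hydrogens on B5, and H9 is one of the three on N9. Its partner is the ketone `Fc1c(F)c(F)c([C:1](C(F)(F)F)=[O:2])c(F)c1F`, whose carbonyl carbon C1 carries a trifluoromethyl group and a benzene ring with five fluorine atoms. O2 is the carbonyl oxygen.

What stands on the right? The first product is aminoborane, `[BH2:5][NH2:9]`, in which B5 and N9 each keep two hydrogens and neither atom has a formal charge. The second is the alcohol `Fc1c(F)c(F)c([C@H:1](C(F)(F)F)[OH:2])c(F)c1F`.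

As drawn, from left to right, this step is a transfer of two hydrogens from an amine borane to a carbonyl group.

Which bonds are new on the product side? Two bonds form: H5-C1 at the former carbonyl carbon and H9-O2 at the former carbonyl oxygen.

Which bonds are gone? Two bonds break, B5-H5 and H9-N9, so the amine borane loses one hydrogen from boron and one from nitrogen. In the same step, C1-O2 drops to a single bond.

What has become of the reacting carbon? C1 has three neighbours on the left and four on the right. It is a stereocentre in the alcohol, drawn with one configuration.

In this class two molecules become two others; a single level serves throughout, B3LYP-D3(BJ)/def2-SVP in the gas phase, for geometries and harmonic frequencies too; a reaction energy here is the product side's energy less the reactant side's, taken between the separate, relaxed molecules of the two sides. This step's reaction energy is -31.4 kcal/mol in electronic energy and -30.0 kcal/mol with zero-point energy: a correction of +1.4 kcal/mol. The correction is a change in zero-point energy, the energy that every vibration keeps even at absolute zero: the product side's less the reactant side's. Taking every class together, over 2,071 computed steps in which two molecules become two others, none larger than 23 non-hydrogen atoms, the median of the corrections is +1.2 kcal/mol and four in five fall between -0.2 kcal/mol and +1.8 kcal/mol; for a similar step of a class not counted here: add 1.2 kcal/mol to its electronic reaction energy; margin 1.4 kcal/mol. A step run backwards has the opposite correction, though, so that estimate holds only for steps like those counted. Within the class, over 296 counted steps, the correction has its median at +1.7 kcal/mol; +1.1 kcal/mol to +2.2 kcal/mol holds four of five; this step's own correction lies inside that range. On a further step of the class the estimate of the reaction energy with zero-point energy is its electronic reaction energy plus 1.7 kcal/mol, give or take 0.6 kcal/mol, as far as that range reaches from the median; the margins told here describe the correction's spread, not the reaction energy's accuracy. On this step the coarser rule gives -30.2 kcal/mol against -30.0 kcal/mol computed: 0.2 kcal/mol apart, inside the coarser rule's margin of 1.4 kcal/mol. The class's rule, worked likewise: -31.4 kcal/mol plus 1.7 kcal/mol gives -29.7 kcal/mol, 0.3 kcal/mol from the computed -30.0 kcal/mol, inside the class's margin of 0.6 kcal/mol; of the two the rule by the count of molecules lands nearer.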